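In the reaction as drawn, `CO[C:10](C)=[CH2:7].C[C:8](=[O:2])[O:6][OH:9]>>CO[C@@:10]1(C)[CH2:7][O:9]1.C[C:8]([OH:2])=[O:6]`, C10 of the alkene carries a methoxy group and a methyl group, and C7 is a methylene end. The step drawn here, read from left to right, is an epoxidation of an alkene by a peracid (the Prilezhaev reaction). The alkene is `[CH2:7]=[C:10](C)OC`, with C7 and C10 joined by the double bond. The peracid is peracetic acid, `C[C:8](=[O:2])[O:6][OH:9]`: C8 bears a methyl group, the carbonyl oxygen O2 and the oxygen O6, and O6 is linked to O9, the terminal oxygen that holds H9. On the product side stand two molecules. One is the epoxide `CO[C@@:10]1(C)[CH2:7][O:9]1`, a three-membered ring of two carbons and one oxygen. The other is acetic acid, `C[C:8](=[O:6])[OH:2]`. O9 is the ring oxygen: C7-O9 and C10-O9 are new bonds, and C7-C10 drops to a single bond. O9-O6 breaks, and H9 passes from O9 to O2: O9-H9 is lost and H9-O2 is a new bond. In the acid, O6 is the carbonyl oxygen: O6-C8 rises to a double bond and C8-O2 drops to a single bond. The epoxide is drawn with one configuration at C10. Electronic energies in the gas phase are used throughout; by reaction energy is meant the difference between the separate, relaxed molecules of the two sides; both levels are run on one set of geometries, from B3LYP-D3(BJ)/def2-SVP. This step's reaction energy reads -47.2 kcal/mol at B3LYP-D3(BJ)/def2-SVP and -49.1 kcal/mol at ωB97M-V/def2-TZVP, a shift of -1.9 kcal/mol. Within the class, over 503 counted steps, the median shift is -2.0 kcal/mol and eight of ten fall between -2.8 kcal/mol and -1.4 kcal/mol; this step, one of those counted, lies inside that span. As to a further step of the class, the reaction energy at ωB97M-V/def2-TZVP is estimated as the one at B3LYP-D3(BJ)/def2-SVP less 2.0 kcal/mol; the margin is 0.8 kcal/mol (how far the span above reaches from its median); such a margin covers the move from one level to the other and says nothing of the error left at the second. For this step the rule yields -47.2 kcal/mol less 2.0 kcal/mol, that is -49.2 kcal/mol, against -49.1 kcal/mol at ωB97M-V/def2-TZVP; 0.1 kcal/mol apart, inside the margin.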